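Study notes on one step, drawn as `[CH:3]#[N+:7][NH-:1].COC(OC)/[CH:2]=[CH:4]\C>>COC(OC)[C@@H:2]1[CH:3]=[N:7][NH:1][C@@H:4]1C`.

The forecaster thought first of the two ends of the three-atom chain, and it judged the carbon end C3 to be the more nucleophilic and the more exposed one. As drawn, from left to right, this step is a 1,3-dipolar cycloaddition of a nitrile imine to an alkene. Partner A is `[CH:3]#[N+:7][NH-:1]`, which bears N1, C3 and N7, and partner B is `C/[CH:4]=[CH:2]\C(OC)OC`, which bears C2 and C4.

Reading the drawing before anything else: N7 carries the plus charge and N1 carries the minus charge. C3 and N1 each hold one hydrogen. On the other molecule, C2 bears the dimethoxymethyl group and C4 bears the methyl group, and these two groups are drawn cis on the double bond. Two bonds form, C3-C2 and N1-C4, and they close a ring of five atoms. C2-C4 drops to a single bond. C3-N7 is drawn triple on the left and double on the right. The N-H bond at N1 stays in place in the product, and the two substituents end up outside the ring.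

The forecaster reasoned that the oxygen atoms of the group on C2 would pull density from that carbon. It concluded, probably mistakenly, that C2 should be the more electrophilic alkene carbon, a role that more likely falls to C4. The methyl group on C4 was expected to push density the other way. Both effects were expected to point to the same end, so C3-C2 should be the shorter forming bond at the transition state and N1-C4 the longer one. For the barrier, the forecaster reasoned that bringing two molecules together would add an entropic cost to the electronic barrier. The forecaster expected a strongly exergonic step because two sigma bonds would be gained for two pi bonds. It inferred from this an early transition state. The forecaster concluded that neither forming bond should be close to its product length.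

Geometry comes ahead of energy in these notes, because distances are what I want to learn to picture. For the carbon-carbon contact, the optimised structure has C3-C2 at 2.30 Å at the transition state, and the forecast of 2.20 Å for C3-C2 turned out 0.10 Å too short, which counts as a hit. The nitrogen-carbon contact stands at N1-C4 at 2.45 Å. The forecast of 2.45 Å for N1-C4 turned out exactly right, which counts as a hit. For scale, the finished ring has C3-C2 at 1.52 Å at the product end of the path and N1-C4 at 1.48 Å.

Now the electronic side of the same structure. The charges are IAO charges and the bond orders are of Wiberg's kind, in the IAO basis, at B3LYP-D3(BJ)/def2-SVP. The forming bonds show a C3-C2 bond order of 0.25 at the transition state and an N1-C4 bond order of 0.21. The other three ring bonds show a C3-N7 bond order of 2.14, a C2-C4 bond order of 1.65 and an N7-N1 bond order of 1.46. On charge, the calculation has a net charge of 0.01 e on partner A at the transition state and a net charge of -0.01 e on partner B at the transition state. Setting the two forming bonds side by side, it has a synchronicity of 0.92 at the transition state, and at the transition state, C3-C2 and N1-C4 are about equally far along. Along the path the bonds change in one stage.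

How far have the bonds come? C3-C2 has made 25% of its change in bond order at the transition state, and N1-C4 has made 22% of its change in bond order. The two forming bonds have made 23% of their change in bond order on average. The blind forecast that the transition state would be early holds: the transition state is early.

Then the energy ledger, the part I most want to be able to estimate by eye. Energies are given in free energy (low modes after Grimme, 1 atm) at ωB97M-V/def2-TZVP//B3LYP-D3(BJ)/def2-SVP in the gas phase and a barrier is counted from the separated molecules, unless something else is named. On the orbitals, the gap from the HOMO of partner B to the LUMO of partner A at B3LYP-D3(BJ)/def2-SVP, 6.3 eV, is smaller than the gap from the HOMO of partner A to the LUMO of partner B at B3LYP-D3(BJ)/def2-SVP, 6.6 eV. Getting the first molecule into shape takes 11.3 kcal/mol of electronic energy to distort partner A into its transition-state shape at B3LYP-D3(BJ)/def2-SVP in the gas phase. Next comes 4.6 kcal/mol of electronic energy to distort partner B into its transition-state shape at B3LYP-D3(BJ)/def2-SVP in the gas phase. Against these two costs stands an electronic interaction energy of -12.2 kcal/mol between the two distorted partners at the transition state at B3LYP-D3(BJ)/def2-SVP in the gas phase. The 11.3 kcal/mol of electronic energy to distort partner A, the 4.6 kcal/mol of electronic energy to distort partner B and the electronic interaction energy of -12.2 kcal/mol between them add up to the barrier of 3.7 kcal/mol in electronic energy above the separated molecules at B3LYP-D3(BJ)/def2-SVP in the gas phase. For the whole step, the calculation gives a reaction energy of -49.3 kcal/mol between the separate, relaxed molecules of the two sides, in free energy (low modes after Grimme, 1 atm) at ωB97M-V/def2-TZVP//B3LYP-D3(BJ)/def2-SVP in the gas phase. The figure to remember comes at the end of the ledger: a barrier of 20.2 kcal/mol above the separated molecules, in free energy (low modes after Grimme, 1 atm) at ωB97M-V/def2-TZVP//B3LYP-D3(BJ)/def2-SVP in the gas phase. The blind forecast of 22.0 kcal/mol for the barrier in free energy (low modes after Grimme, 1 atm) above the separated molecules at ωB97M-V/def2-TZVP//B3LYP-D3(BJ)/def2-SVP in the gas phase turned out 1.8 kcal/mol too high, which counts as a hit.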